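Let us begin with what stands on the board. We draw the 3-furyl member as `FC(F)(F)[C:1]#[N+:7][O-:8].C[C:5](C)=[CH:2]c1ccoc1>>C[C:5]1(C)[C:1](C(F)(F)F)=[N:7][O:8][C@H:2]1c1ccoc1`. In the trifluoroacetyl member the alkene partner becomes `C[C:5](C)=[CH:2]C(=O)C(F)(F)F`, and the dipole `[O-:8][N+:7]#[C:1]C(F)(F)F` stays as it is. The dipole carries a trifluoromethyl group on C1, and C5 of the alkene carries two methyl groups. The one change sits on C2, an atom that gains a bond: there we have the 3-furyl ring in one member and the trifluoroacetyl group in the other. Two bonds form, C1-C5 and O8-C2, while C5-C2 drops to a single bond and C1-N7 drops from a triple to a double bond.

What would we say from the drawing alone? The forecaster reasoned that the trifluoromethyl group would leave the dipole strongly electron-poor. It reasoned that donation from the alkene into the dipole would govern the step. The forecaster expected the 3-furyl ring to donate into the alkene and to make a well-matched pair with the dipole. The forecaster thought the trifluoroacetyl group would pull density out of the alkene and weaken that donation. The forecaster argued that the carbonyl would stay conjugated in the s-cis arrangement and that breaking this conjugation would cost something on the way to the product. The forecaster concluded that both effects would point the same way and that the 3-furyl member would have the lower barrier. The forecaster guessed the size of the gap as well.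

Energies are given in electronic energy at ωB97M-V/def2-TZVP//B3LYP-D3(BJ)/def2-SVP in the gas phase and a barrier is counted from the separated molecules, unless something else is named. The blind forecast that the 3-furyl member would have the lower barrier holds: the barrier in electronic energy above the separated molecules at ωB97M-V/def2-TZVP//B3LYP-D3(BJ)/def2-SVP in the gas phase for the 3-furyl member, 13.4 kcal/mol, is lower than that for the trifluoroacetyl member, 14.8 kcal/mol. On the size of the gap, the blind forecast of 3.0 kcal/mol for the gap by which the 3-furyl member would lie below the other, both barriers taken in electronic energy above the separated molecules at ωB97M-V/def2-TZVP//B3LYP-D3(BJ)/def2-SVP in the gas phase, came out 1.6 kcal/mol too large, which counts as a hit. In the calculation, the barrier in electronic energy above the separated molecules at ωB97M-V/def2-TZVP//B3LYP-D3(BJ)/def2-SVP in the gas phase of the 3-furyl member lies 1.4 kcal/mol below that of the trifluoroacetyl member.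

We look now at each member's transition state. The change stands on C2. The next bond to ask about is O8-C2. In the optimised structures, O8-C2 at the transition state of the trifluoroacetyl member, 2.40 Å, is shorter than that bond at the transition state of the 3-furyl member, 2.53 Å. The other forming bond is C1-C5, on C5, the neighbour of C2. In the computed geometries, C1-C5 at the transition state of the trifluoroacetyl member, 2.14 Å, is shorter than that bond at the transition state of the 3-furyl member, 2.20 Å.

We turn from lengths to how far each bond has come. By bond order is meant the Wiberg bond order in the IAO basis, at B3LYP-D3(BJ)/def2-SVP. At the transition state of the trifluoroacetyl member, O8-C2 is less advanced than C1-C5. The two members are about the same in the mean share of their change in bond order that the two forming bonds have made and the synchronicity, all at the transition state. Along the path, the transition state is early in both members. At the end of the step stands each member's product, and the reaction energy in electronic energy between the separate, relaxed molecules of the two sides at ωB97M-V/def2-TZVP//B3LYP-D3(BJ)/def2-SVP in the gas phase for the 3-furyl member, -55.2 kcal/mol, is lower than that for the trifluoroacetyl member, -47.0 kcal/mol.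

Does the O8-C2 distance at the transition state go along with the barrier here?

In this pair the lower barrier in electronic energy above the separated molecules at ωB97M-V/def2-TZVP//B3LYP-D3(BJ)/def2-SVP in the gas phase goes with the longer O8-C2 distance at the transition state.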